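`CN(C)C(=O)[C@:7]1([S@@:3](C)=[O:6])CCC[CH2:4]1`

Two groups sit on C7 of the reactant: a dimethylamide group, joined through its carbonyl carbon, and a methyl sulfoxide group, joined through S3, the sulfur that bears O6. C7 belongs to a five-membered carbon ring, and its ring neighbour C4 is a methylene carbon that bears H4. The whole step as drawn is `CN(C)C(=O)[C@:7]1([S@@:3](C)=[O:6])CCC[CH2:4]1>>CN(C)C(=O)[C:7]1=[CH:4]CCC1.C[S:3][OH:6]`. As drawn, from left to right, this step is a sulfoxide syn elimination.

One molecule stands on the left and two stand on the right. The first product, `CN(C)C(=O)[C:7]1=[CH:4]CCC1`, is a cyclopentene, and the dimethylamide group stands on C7, one of its two alkene carbons. The second product, `C[S:3][OH:6]`, is methanesulfenic acid, a one-carbon molecule in which O6 now carries the former H4. Two bonds of the reactant are gone on the product side. C7-S3 breaks, which parts the sulfur unit from the ring. H4-C4 breaks, which takes one of the two hydrogens from the methylene carbon. One new bond to hydrogen stands on the product side: H4-O6 forms, on the oxygen that came in with the sulfoxide. In the ring, C4-C7 rises to a double bond, and in the sulfur unit, S3-O6 drops to a single bond. C7 carries no hydrogen on either side of the drawing. The reactant is drawn with a fixed configuration at S3, and the products are drawn with none at this atom.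

In this class one molecule becomes two; both reaction energies are differences between the separate, relaxed molecules of the two sides, product side less reactant side; the geometries, the harmonic frequencies and the energies all come from one level, B3LYP-D3(BJ)/def2-SVP in the gas phase. This step's reaction energy: 13.1 kcal/mol in electronic energy, 9.9 kcal/mol with zero-point energy; the correction is -3.2 kcal/mol. Every vibration keeps some energy even at absolute zero, its zero-point energy; where one molecule splits, some of its vibrations turn into translation and rotation of the two parts, which takes from the product side's zero-point energy. For the 8,144 computed steps of whatever class in which one molecule becomes two, the largest with 24 non-hydrogen atoms, the corrections centre on a median of -3.8 kcal/mol, with four in five between -5.0 kcal/mol and -2.4 kcal/mol; where no class is known, take 3.8 kcal/mol off the electronic reaction energy and keep a margin of 1.4 kcal/mol. Among 93 counted steps of this class the median correction is -2.9 kcal/mol; -3.2 kcal/mol to -2.5 kcal/mol holds four in five; the step told here stands at the lower end of that range. The finer rule puts the reaction energy with zero-point energy of a further step of the class at its electronic reaction energy less 2.9 kcal/mol, margin 0.4 kcal/mol, as far as that range reaches from the median; it is the correction's spread that the margin measures: how accurate the reaction energy is at this level is another matter. On this step, by the count of molecules alone, 13.1 kcal/mol less 3.8 kcal/mol gives 9.3 kcal/mol, 0.6 kcal/mol from the computed 9.9 kcal/mol: inside the count's margin of 1.4 kcal/mol. With the class known, 13.1 kcal/mol less 2.9 kcal/mol comes to 10.2 kcal/mol, which leaves 0.3 kcal/mol to the computed 9.9 kcal/mol, inside the class's margin of 0.4 kcal/mol; the nearer estimate is the class's.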